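What is the barrier of the step `C=C/[CH:3]=[N+:2](/C)[O-:9].FC(F)[C:5]#[CH:4]>>C=C[C@H:3]1[N:2](C)[O:9][CH:4]=[C:5]1C(F)F`, and how many numbers can be quoted for its one saddle point?

On the nitrone side, C3 carries a hydrogen and a vinyl group and is double-bonded to N2, which carries a methyl group and O9. N2 bears the positive formal charge and O9 the negative one. On the alkyne side, C4 is the terminal carbon of the triple bond, with one hydrogen, and C5 carries the difluoromethyl group. Two bonds form, C3-C5 and O9-C4. C3-N2 drops to a single bond, and C4-C5 drops to a double bond. The product is a ring of five atoms: C3, N2, O9, C4 and C5.

As drawn, from left to right, this step is a 1,3-dipolar cycloaddition of a nitrone to an alkyne.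

How high does the saddle point stand above the separated molecules? How far does that figure move from one kind of energy to the next, and from one level to another?

For the height, the level is ωB97M-V/def2-TZVP//B3LYP-D3(BJ)/def2-SVP in the gas phase and the energies are given in electronic energy, unless something else is named; a barrier is counted from the separated molecules. The calculation gives a barrier of 9.5 kcal/mol in electronic energy above the separated molecules at ωB97M-V/def2-TZVP//B3LYP-D3(BJ)/def2-SVP in the gas phase.

Including the zero-point energy, the step has a barrier of 10.5 kcal/mol in electronic energy with zero-point energy above the separated molecules at ωB97M-V/def2-TZVP//B3LYP-D3(BJ)/def2-SVP in the gas phase. The enthalpy comes next, with a barrier of 10.0 kcal/mol in enthalpy above the separated molecules at ωB97M-V/def2-TZVP//B3LYP-D3(BJ)/def2-SVP in the gas phase. As a shift, going from electronic energy to enthalpy at B3LYP-D3(BJ)/def2-SVP in the gas phase moves the barrier, counted from the separated molecules, by 0.5 kcal/mol, which counts as about the same.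

The free energy of activation is the difference in Gibbs free energy between the saddle point and the separated molecules at a given temperature and standard state, the quantity that enters the rate constant of transition state theory.

In the harmonic treatment the step has a barrier of 23.0 kcal/mol in free energy (harmonic, 1 atm) above the separated molecules at ωB97M-V/def2-TZVP//B3LYP-D3(BJ)/def2-SVP in the gas phase. Going from electronic energy to free energy (harmonic, 1 atm) at B3LYP-D3(BJ)/def2-SVP in the gas phase raises the barrier, counted from the separated molecules, by 13.5 kcal/mol. Treating the low modes after Grimme, the calculation arrives at a barrier of 23.8 kcal/mol in free energy (low modes after Grimme, 1 atm) above the separated molecules at ωB97M-V/def2-TZVP//B3LYP-D3(BJ)/def2-SVP in the gas phase. Going from electronic energy to free energy (low modes after Grimme, 1 atm) at B3LYP-D3(BJ)/def2-SVP in the gas phase raises the barrier, counted from the separated molecules, by 14.3 kcal/mol.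

The standard state is the remaining choice. With the other standard state, the harmonic treatment has a barrier of 21.1 kcal/mol in free energy (harmonic, 1 M) above the separated molecules at ωB97M-V/def2-TZVP//B3LYP-D3(BJ)/def2-SVP in the gas phase. Going from electronic energy to free energy (harmonic, 1 M) at B3LYP-D3(BJ)/def2-SVP in the gas phase raises the barrier, counted from the separated molecules, by 11.6 kcal/mol. With the low modes after Grimme, that standard state brings a barrier of 21.9 kcal/mol in free energy (low modes after Grimme, 1 M) above the separated molecules at ωB97M-V/def2-TZVP//B3LYP-D3(BJ)/def2-SVP in the gas phase. Going from electronic energy to free energy (low modes after Grimme, 1 M) at B3LYP-D3(BJ)/def2-SVP in the gas phase raises the barrier, counted from the separated molecules, by 12.4 kcal/mol.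

Now the geometries stay as they are and the level varies. What does each level give? With the saddle point and the minima on both sides kept as optimised at B3LYP-D3(BJ)/def2-SVP, the barrier in electronic energy above the separated molecules in the gas phase comes to 5.7 kcal/mol at B3LYP-D3(BJ)/def2-SVP, 5.0 kcal/mol at B3LYP-D3(BJ)/6-31G(d), 10.8 kcal/mol at B3LYP-D3(BJ)/def2-TZVP, 6.1 kcal/mol at M06-2X/6-31G(d) and 9.5 kcal/mol at ωB97M-V/def2-TZVP.

Against the level of the geometries themselves, in electronic energy in the gas phase, the change from B3LYP-D3(BJ)/def2-SVP to B3LYP-D3(BJ)/6-31G(d)//B3LYP-D3(BJ)/def2-SVP moves the barrier, counted from the separated molecules, by 0.7 kcal/mol, which counts as about the same. Next, in electronic energy in the gas phase, the change from B3LYP-D3(BJ)/def2-SVP to B3LYP-D3(BJ)/def2-TZVP//B3LYP-D3(BJ)/def2-SVP raises the barrier, counted from the separated molecules, by 5.1 kcal/mol. Then, in electronic energy in the gas phase, the change from B3LYP-D3(BJ)/def2-SVP to M06-2X/6-31G(d)//B3LYP-D3(BJ)/def2-SVP moves the barrier, counted from the separated molecules, by 0.4 kcal/mol, which counts as about the same.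

Where does the step lead?

The step shows a -39.8 kcal/mol reaction energy in electronic energy between the minima at the two ends of the path at B3LYP-D3(BJ)/def2-SVP in the gas phase.

The path has a -44.2 kcal/mol reaction energy in electronic energy between the minima at the two ends of the path at ωB97M-V/def2-TZVP//B3LYP-D3(BJ)/def2-SVP in the gas phase.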